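In `C1CC1[NH2+:6][BH3-:7].C[C:9](CF)=[O:4]>>C1CC1[NH:6][BH2:7].C[C@@H:9](CF)[OH:4]`, the bonds H6-O4 and H7-C9 have to be made, and the bonds H6-N6 and B7-H7 have to be broken. The step drawn here, read from left to right, is a transfer of two hydrogens from an amine borane to a carbonyl group. The amine borane `[BH3-:7][NH2+:6]C1CC1` has N6 bonded to B7, to a ring of three carbons and to two hydrogens, H6 among them; B7 bears three hydrogens, H7 among them. As drawn, N6 carries a formal positive charge and B7 a formal negative one. The ketone `C[C:9](=[O:4])CF` has C9 double-bonded to O4, with a methyl group and a fluoromethyl group on C9. H7 passes from B7 to C9, and H6 passes from N6 to O4. C9-O4 drops to a single bond. In the alcohol `C[C@H:9]([OH:4])CF`, C9 bears the former H7, the hydroxyl oxygen O4, the methyl group and the fluoromethyl group, and it is drawn with a defined configuration. In the other product, `[BH2:7][NH:6]C1CC1`, N6 has one hydrogen and B7 two, and neither atom carries a formal charge. One level serves throughout, B3LYP-D3(BJ)/def2-SVP, and the energies are electronic; the zero of every barrier is the separated molecules; every structure stays as optimised in the gas phase; a solvent model changes the energy alone. From a conductor-like polarizable continuum model of acetonitrile to the SMD (solvation model based on density) continuum model of acetonitrile this step's barrier goes from 5.4 kcal/mol to 7.1 kcal/mol: the change of model shifts the barrier by +1.7 kcal/mol. Taking the 292 counted steps of the class together, the same change of model shifts the barrier by +1.4 kcal/mol in the median, and by +1.1 kcal/mol to +1.6 kcal/mol in eight of ten; this step is one of the counted; it lies above that span. Where a further step of this class comes in, the class's rule gives that step's barrier in the SMD model of acetonitrile as the one in the conductor-like model of acetonitrile plus 1.4 kcal/mol; the margin that goes with the estimate is 0.3 kcal/mol, the farthest that the span runs from its median; the margin speaks of the shift alone and leaves open whether either model is right. This step's barrier by the rule is 5.4 kcal/mol plus 1.4 kcal/mol, which is 6.8 kcal/mol, and the calculation in the SMD model of acetonitrile has 7.1 kcal/mol, a distance of 0.3 kcal/mol, inside the margin; with nothing added the gap would be 1.7 kcal/mol; the margin goes by the span's longer side, so a step past the end that lies nearer the median may still be inside it.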